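What do the drawn structures show, taken with no number in hand? The reactant is `CC(=[C:7]=[O:6])/[CH:3]=[C:8](/N)[OH:5]`. C7 is the central carbon of a ketene unit: it is doubly bonded to O6 and doubly bonded to a carbon that carries a methyl group. That same methyl-bearing carbon is singly bonded to C3. C3 carries one hydrogen and is doubly bonded to C8, and C8 carries an amino group and the hydroxyl group made of O5 and H5. The product is `CC1=[C:7]([OH:6])[CH:3]1[C:8](N)=[O:5]`. Comparing the two drawings gives the list of changes. C3-C7 forms, and a three-membered ring closes through the methyl-bearing carbon. O6-H5 forms and O5-H5 breaks, so the hydrogen moves from one oxygen to the other. C8-C3 drops to a single bond, C8-O5 rises to a double bond, and C7-O6 drops to a single bond. The reacting atoms make up a ring of six at the transition state.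

What would somebody expect who had only these drawings? The forecaster reasoned that the amino and hydroxyl groups on C8 push C3 toward C7, so that the carbon-carbon bond should run ahead of the hydrogen transfer. It reasoned that O6 would pick up H5 only once negative charge had built up on it, and it therefore expected one transition state but two stages of motion. The forecaster thought that the small ring of the product should make the transition state late. It expected the same ring closure to make the barrier higher than that of an ordinary addition of this kind.

Each of these claims needs a number, and numbers need conventions. For what comes next, energies are given in electronic energy at B3LYP-D3(BJ)/def2-SVP in the gas phase, unless something else is named, and a barrier is counted from the minimum at the reactant end of the path. Also, by bond order is meant the Wiberg bond order in the IAO basis.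

Where do the three made or broken bonds stand a quarter of the way in? The calculation gives a point to look at: at 26% of the stretch of the path in which the bonds change the electronic energy at B3LYP-D3(BJ)/def2-SVP in the gas phase is 16.4 kcal/mol above the minimum at the reactant end of the path, with C3-C7 at 2.00 Å (bond order 0.25), O6-H5 at 1.69 Å (0.10), O5-H5 at 0.99 Å (0.74). The thing to watch from here is the hydrogen between its two oxygens, and the distance between the two ring carbons. How far along does the top of the path lie? According to the calculation, the transition state lies at 57% of the stretch of the path in which the bonds change. On the position of the transition state: the blind forecast that the transition state would be late does not hold: judged by how far the bond changes have come, the transition state is central.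

What is the state of the bonds at that top? The calculation says that C3-C7 is further along than O6-H5 at the transition state, and that at the transition state, C3-C7 is further along than O5-H5. Does that fix a sequence for the whole path? The midpoints of the changes are what has to be known: C3-C7 reaches half of its change at 46% of the stretch of the path in which the bonds change, and O6-H5 reaches half of its change at 58% of that stretch. On the sequence: the blind forecast that C3-C7 would change before O6-H5 along the path has the numbers leaning its way: they put C3-C7 ahead, though not by enough on every measure for a firm call. On the shape of the path: the forecast that the path would run in two stages does not hold: the path has a single stage.

How high is the top? The calculation gives a 30.9 kcal/mol barrier in electronic energy above the minimum at the reactant end of the path at B3LYP-D3(BJ)/def2-SVP in the gas phase. Beside it stands a 33.0 kcal/mol barrier in electronic energy above the minimum at the reactant end of the path at ωB97M-V/def2-TZVP//B3LYP-D3(BJ)/def2-SVP in the gas phase. On the height: the blind forecast of 35.0 kcal/mol for the barrier in electronic energy above the minimum at the reactant end of the path at B3LYP-D3(BJ)/def2-SVP in the gas phase came out 4.1 kcal/mol too high.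

What remains to be asked is where the atoms and the energy stand at the product end of the stretch, and the calculation supplies that as well: at 100% of the stretch of the path in which the bonds change the electronic energy at B3LYP-D3(BJ)/def2-SVP in the gas phase is 18.7 kcal/mol above the minimum at the reactant end of the path, with C3-C7 at 1.49 Å (bond order 0.91), O6-H5 at 0.98 Å (0.79), O5-H5 at 2.13 Å (0.04).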